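The ring of atoms in which the bonds change is read from the reaction `C[C@@H:5]([O:7]N)[CH2:1][NH2:4]>>C[C@H:5]([NH2:4])[CH2:1][O:7]N`. This step is classed by the bonds that change in it: a carbon-nitrogen bond forms, a carbon-oxygen bond forms, a carbon-nitrogen bond breaks and a carbon-oxygen bond breaks; the other members are steps that start from one molecule, taken from two public data sets and computed anew, that share this pattern. The class takes in which changing bonds share an atom and leaves out all else in a structure; in size the members go up to 9 non-hydrogen atoms. At the saddle point that ring holds four atoms, C1, N4, C5 and O7 in turn round it, and each of its four edges is a bond that changes. The reactant is an open chain of three carbon atoms. C5 is the middle carbon of that chain and a stereocentre: it bears a methyl group, one hydrogen, C1 and O7. O7 is the oxygen of an aminooxy group, bonded to C5 on one side and to a terminal nitrogen on the other. C1 is the methylene end of the chain, and it bears N4, the nitrogen of an amino group with two hydrogens. The drawing shows no formal charge on any atom. Reactant and product are isomers. At the middle carbon C5-O7 breaks and C5-N4 forms; at the methylene end C1-N4 breaks and C1-O7 forms. In the product, `C[C@H:5]([NH2:4])[CH2:1][O:7]N`, C5 bears the amino group of N4 and C1 bears the aminooxy group through O7. The two barriers are taken from the minimum at the reactant end of the path; one level serves throughout, B3LYP-D3(BJ)/def2-SVP in the gas phase, for geometries and harmonic frequencies too; in this class one molecule passes through the saddle point. Vibrations keep half a quantum each even at absolute zero: the zero-point energy; its change on the way to the saddle point goes into the barrier. For this step the calculation gives 85.4 kcal/mol in electronic energy and 81.5 kcal/mol with zero-point energy: its correction is -3.9 kcal/mol. The class is counted over 104 steps: their median correction is -4.0 kcal/mol, and four in five of them fall between -4.6 kcal/mol and -2.8 kcal/mol; the step told here lies inside that range. With only the electronic barrier of a further step in hand: take off 4.0 kcal/mol, keep 1.2 kcal/mol as margin; at least four of five counted steps lay inside. Here: 85.4 kcal/mol less 4.0 kcal/mol leaves 81.4 kcal/mol, against 81.5 kcal/mol computed: 0.1 kcal/mol apart, inside the margin.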